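Let us start with what stands on the board: `Fc1cccc([N:9]=[N+:5]=[N-:4])c1.O=[N+]([O-])[CH:2]=[CH2:6]>>O=[N+]([O-])[C@@H:2]1[N:9](c2cccc(F)c2)[N:5]=[N:4][CH2:6]1`. On the azide, N9 carries the fluorophenyl ring, N5 sits in the middle and N4 is the bare end with nothing attached. On the alkene, C2 carries the nitro group and C6 is a methylene end. The step drawn here, read from left to right, is a 1,3-dipolar cycloaddition of an azide to an alkene. Reading one side against the other, we see N9-C2 form and N4-C6 form, and the ring of the drawn product holds five atoms: N9, N5, N4, C6 and C2. C2-C6 drops to a single bond, and N9-N5 drops to a single bond.

What would we say from the drawing alone? The forecaster reasoned that the nitro group should make the alkene electron poor. It expected the main orbital lobe of the alkene on C6 and, mistakenly, the main filled lobe of the azide on N4 (that lobe lies on the substituted nitrogen, N9), and on that premise it expected C6 and N4 to carry the chief interaction. The forecaster thought that the fluorophenyl ring should make the azide a slightly worse donor. It judged that neither end of the alkene should resist the approach much. The forecaster concluded that the electronic pairing should be good but unspectacular. The forecaster reasoned that two new sigma bonds in place of two pi bonds should pay handsomely. It expected the closed ring and the lost conjugation of the nitro group to take a part of that back.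

Now we want energies on the board, and we agree on one convention for them: here the level is ωB97M-V/def2-TZVP//B3LYP-D3(BJ)/def2-SVP in the gas phase, energies are told in electronic energy and a barrier is measured from the separated molecules, save where something else is named. Let us take the climb to the saddle point. The calculation gives a barrier of 16.8 kcal/mol above the separated molecules, in electronic energy at ωB97M-V/def2-TZVP//B3LYP-D3(BJ)/def2-SVP in the gas phase. On that climb, the blind forecast of 13.0 kcal/mol for the barrier in electronic energy above the separated molecules at ωB97M-V/def2-TZVP//B3LYP-D3(BJ)/def2-SVP in the gas phase was 3.8 kcal/mol too low.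

What do other levels of theory make of the same saddle point? With the saddle point and the minima on both sides kept as optimised at B3LYP-D3(BJ)/def2-SVP, the barrier in electronic energy above the separated molecules in the gas phase comes to 10.4 kcal/mol at B3LYP-D3(BJ)/def2-SVP, 13.2 kcal/mol at M06-2X/6-31G(d), 16.0 kcal/mol at ωB97X-D/6-311+G(d,p), 19.3 kcal/mol at ωB97X-D/def2-TZVP and 16.8 kcal/mol at ωB97M-V/def2-TZVP. Let us write the shifts beside these one at a time. Going from B3LYP-D3(BJ)/def2-SVP to M06-2X/6-31G(d)//B3LYP-D3(BJ)/def2-SVP, in electronic energy in the gas phase, raises the barrier, counted from the separated molecules, by 2.8 kcal/mol. Next, going from B3LYP-D3(BJ)/def2-SVP to ωB97X-D/6-311+G(d,p)//B3LYP-D3(BJ)/def2-SVP, in electronic energy in the gas phase, raises the barrier, counted from the separated molecules, by 5.6 kcal/mol. Then going from B3LYP-D3(BJ)/def2-SVP to ωB97X-D/def2-TZVP//B3LYP-D3(BJ)/def2-SVP, in electronic energy in the gas phase, raises the barrier, counted from the separated molecules, by 8.9 kcal/mol.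

Where does the step lead? The path ends with a reaction energy that comes to -27.1 kcal/mol between the minima at the two ends of the path, in electronic energy at ωB97M-V/def2-TZVP//B3LYP-D3(BJ)/def2-SVP in the gas phase. We also note a reaction energy that comes to -22.0 kcal/mol between the minima at the two ends of the path, in electronic energy at B3LYP-D3(BJ)/def2-SVP in the gas phase. We add a reaction energy that comes to -31.9 kcal/mol between the separate, relaxed molecules of the two sides, in electronic energy at ωB97M-V/def2-TZVP//B3LYP-D3(BJ)/def2-SVP in the gas phase. The blind forecast of -28.0 kcal/mol for the reaction energy in electronic energy between the separate, relaxed molecules of the two sides at ωB97M-V/def2-TZVP//B3LYP-D3(BJ)/def2-SVP in the gas phase was 3.9 kcal/mol too high.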